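The methyl member: `C[N+:5]([B-:8](F)(F)[CH2:1][CH:6]=[CH2:4])=[C:3](C)C>>C[N:5]([B:8](F)F)[C:3](C)(C)[CH2:4][CH:6]=[CH2:1]`

The ethyl member: `CC[N+:5]([B-:8](F)(F)[CH2:1][CH:6]=[CH2:4])=[C:3](C)C>>CC[N:5]([B:8](F)F)[C:3](C)(C)[CH2:4][CH:6]=[CH2:1]`

Each of the two reactions drawn here, read from left to right, is a transfer of the allyl group from boron to the imine carbon within the adduct of an allylborane with an imine, over a ring of six, giving an aminoborane.

The single change between the two structures is the group on N5: a methyl group in the methyl member, an ethyl group in the ethyl member. Each starting molecule is one adduct, with boron and nitrogen already joined. N5 is drawn with a positive charge and a double bond to C3, which bears two methyl groups. B8 is drawn with a negative charge and carries two fluorines plus an allyl chain: C1 is the methylene on boron, C6 the middle carbon, C4 the terminal methylene of the C4-C6 double bond. In both members the same bonds are redrawn. C4-C3 forms and C1-B8 breaks. In the same step C6-C1 rises to a double bond, C4-C6 drops to a single bond and N5-C3 drops to a single bond. The changed group stands directly on N5, a member of the reacting ring, and N5 is the atom next to C3, where the new carbon-carbon bond forms. The bond from N5 to that group is untouched. The products are neutral aminoboranes: N5 keeps its group and B8 with its two fluorines, and C3 now bears the two methyl groups and the allyl chain, with C1 as its terminal methylene.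

The geometries come from B3LYP-D3(BJ)/def2-SVP for both kinds of energy, the harmonic frequencies from the same level; at 1.0 kcal/mol or less a gap counts as too close to call; a barrier means, for both members, the height above the reactant at its lowest located minimum; every barrier below is computed at B3LYP-D3(BJ)/def2-SVP in the gas phase; a free energy here means 298.15 K and an ideal gas at 1 atm for every molecule.

In electronic energy one finds a barrier of 11.4 kcal/mol for the methyl member and of 13.0 kcal/mol for the ethyl member; between the two lies a gap of 1.6 kcal/mol, the methyl member being the lower.

The barriers in free energy are 14.6 kcal/mol for the methyl member and 15.3 kcal/mol for the ethyl member, a gap of 0.7 kcal/mol: too close to call.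

With the change of the kind of energy the methyl member's barrier moves by +3.2 kcal/mol and the ethyl member's by +2.3 kcal/mol; the gap, the ethyl member's barrier less the methyl member's, goes from +1.6 kcal/mol to +0.7 kcal/mol: a move of 0.9 kcal/mol.

Over 101 counted pairs, made of 97 reactions of this class, a single barrier moves by a median of 1.6 kcal/mol, the gap of a pair by a median of 0.3 kcal/mol, signs left aside; eight of ten gaps stay within 0.7 kcal/mol; 71 of the pairs have a gap that is called in electronic energy: in free energy the order is kept in 64 of these, turned round in none and too close to call in 7; this pair is among those counted.

When a further pair of the class is taken up, carry the gap over from electronic energy to free energy unchanged and allow 0.7 kcal/mol, which covers eight cases of ten; against a gap's 0.3 kcal/mol, a barrier's own median move is 1.6 kcal/mol: twice as much or more; these numbers leave aside how near the harmonic treatment comes to the truth.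

This pair's own move of the gap, 0.9 kcal/mol, lies beyond the 0.7 kcal/mol that covers eight cases of ten; and the order that is called in electronic energy cannot be called in free energy.

How often such an estimate holds was counted on some computed cases of the class; for further cases it may hold less often.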